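`C[n:5]1[n:8][c:7](-c2c(F)c(F)c(F)c(F)c2F)[o:2][c:3]1=O`

A: Start with the drawing. The ring has five atoms: O2, C3, N5, N8 and C7. A pentafluorophenyl group sits on C7 and a methyl group sits on N5. C3 carries the carbonyl oxygen and lies between O2 and N5.

B: What happens to that ring?

A: The step as drawn is `C[n:5]1[n:8][c:7](-c2c(F)c(F)c(F)c(F)c2F)[o:2][c:3]1=O>>C[N-:5][N+:8]#[C:7]c1c(F)c(F)c(F)c(F)c1F.O=[C:3]=[O:2]`.

A: The step drawn here, read from left to right, is a loss of carbon dioxide from a 1,3,4-oxadiazol-2(3H)-one to a nitrile imine.

B: Which bonds go?

A: The bonds C7-O2 and N5-C3 break, so C3 departs with O2 and the carbonyl oxygen as carbon dioxide. N5, N8 and C7 remain as a chain, with the methyl group at one end and the pentafluorophenyl group at the other. As drawn, N5 bears a formal negative charge and N8 a formal positive charge.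

B: What would someone expect from the structures alone?

A: The forecaster reasoned that the delocalisation of the ring would be lost in the transition state. It thought the product dipole would be only moderately stabilised. It expected the barrier to come from that loss.

B: And the energy of the products?

A: The forecaster reasoned that carbon dioxide would be a very stable fragment. It also argued that the nitrile imine would be an intrinsically high-energy dipole. The forecaster expected the products to lie above the reactant in electronic energy.

B: Then let us fix the terms for the count.

A: The level is ωB97M-V/def2-TZVP//B3LYP-D3(BJ)/def2-SVP in the gas phase and the energies are given in electronic energy, unless something else is named; a barrier is counted from the reactant at its lowest located minimum.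

B: How high is the saddle point?

A: The calculation arrives at a 59.5 kcal/mol barrier in electronic energy above the reactant at its lowest located minimum at ωB97M-V/def2-TZVP//B3LYP-D3(BJ)/def2-SVP in the gas phase.

A: The blind forecast of 38.0 kcal/mol for the barrier in electronic energy above the reactant at its lowest located minimum at ωB97M-V/def2-TZVP//B3LYP-D3(BJ)/def2-SVP in the gas phase lies 21.5 kcal/mol under the calculated value.

B: Now add the zero-point energy.

A: That count comes to a 56.6 kcal/mol barrier in electronic energy with zero-point energy above the reactant at its lowest located minimum at ωB97M-V/def2-TZVP//B3LYP-D3(BJ)/def2-SVP in the gas phase.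

B: And the enthalpy?

A: Here we have a 57.2 kcal/mol barrier in enthalpy above the reactant at its lowest located minimum at ωB97M-V/def2-TZVP//B3LYP-D3(BJ)/def2-SVP in the gas phase.

B: What is the free energy of activation?

A: It is the height that enters the rate constant of a step at a given temperature.

B: What value does it take?

A: The harmonic treatment yields a 55.2 kcal/mol barrier in free energy (harmonic, 1 atm) above the reactant at its lowest located minimum at ωB97M-V/def2-TZVP//B3LYP-D3(BJ)/def2-SVP in the gas phase. With low modes after Grimme, the figure is a 55.8 kcal/mol barrier in free energy (low modes after Grimme, 1 atm) above the reactant at its lowest located minimum at ωB97M-V/def2-TZVP//B3LYP-D3(BJ)/def2-SVP in the gas phase.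

B: And with the molar standard state?

A: The harmonic count stands at a 55.2 kcal/mol barrier in free energy (harmonic, 1 M) above the reactant at its lowest located minimum at ωB97M-V/def2-TZVP//B3LYP-D3(BJ)/def2-SVP in the gas phase. The Grimme treatment gives a 55.8 kcal/mol barrier in free energy (low modes after Grimme, 1 M) above the reactant at its lowest located minimum at ωB97M-V/def2-TZVP//B3LYP-D3(BJ)/def2-SVP in the gas phase.

B: Suppose we count from the minimum at the reactant end of the path.

A: From that zero, the calculation has a 59.5 kcal/mol barrier in electronic energy above the minimum at the reactant end of the path at ωB97M-V/def2-TZVP//B3LYP-D3(BJ)/def2-SVP in the gas phase.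

B: Where does the step lead?

A: The path ends with a 37.1 kcal/mol reaction energy in electronic energy between the minima at the two ends of the path at B3LYP-D3(BJ)/def2-SVP in the gas phase.

A: The same two ends give a 43.4 kcal/mol reaction energy in electronic energy between the minima at the two ends of the path at ωB97M-V/def2-TZVP//B3LYP-D3(BJ)/def2-SVP in the gas phase.

A: The separate molecules show a 47.6 kcal/mol reaction energy in electronic energy between the separate, relaxed molecules of the two sides at ωB97M-V/def2-TZVP//B3LYP-D3(BJ)/def2-SVP in the gas phase.

A: The blind forecast of 14.0 kcal/mol for the reaction energy in electronic energy between the separate, relaxed molecules of the two sides at ωB97M-V/def2-TZVP//B3LYP-D3(BJ)/def2-SVP in the gas phase lies 33.6 kcal/mol under the calculated value.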